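Question: for the step `C1CC[CH:4]=[N+:9]([O-:3])C1.C/[CH:8]=[CH:2]\CC#N>>C[C@@H:8]1[O:3][N:9]2CCCC[C@H:4]2[C@@H:2]1CC#N`, how high is the barrier and what does the transition state look like?

All the forecaster could see were the structures and the bonds that change. No number of the calculation was in its view.

The step drawn here, read from left to right, is a 1,3-dipolar cycloaddition of a nitrone to an alkene. Partner A is `[O-:3][N+:9]1=[CH:4]CCCC1`, which bears O3, C4 and N9, and partner B is `C/[CH:8]=[CH:2]\CC#N`, which bears C2 and C8. Partner A is a six-membered ring in which the nitrogen N9 carries the oxygen O3 and is double-bonded to C4, with a formal positive charge on N9 and a formal negative charge on O3. Partner B is an open chain: C8 bears a methyl group, C2 bears a methylene carrying the cyano group, and C2 and C8 are joined by a cis double bond. Two bonds have to form, C4-C2 and O3-C8. C4-N9 drops to a single bond, and C2-C8 drops to a single bond. The product holds a new five-membered ring fused to the six-membered ring.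

The forecaster reasoned that neither partner was strongly activated. It expected both forming bonds to reach similar lengths at the transition state. The forecaster thought that C4-C2 would be a little the shorter, since the carbon-carbon interaction should carry the leading orbital overlap. The forecaster pictured a geometry midway between the complex and the product ring, and it concluded that the transition state would be central. It reasoned that the loss of residual rotational freedom and the cis alkene would add to the free energy barrier from the complex.

Take the geometry of the saddle point. The path runs in one stage. On the carbon-carbon bond, the optimised structure has C4-C2 measuring 2.22 Å at the transition state. The forecast of 2.17 Å for C4-C2 was 0.05 Å too short, which counts as a hit. Turning to the carbon-oxygen bond, the same structure has O3-C8 measuring 2.06 Å. The forecast of 2.22 Å for O3-C8 was 0.16 Å too long. The guess that C4-C2 would be the shorter of the two forming bonds does not hold. The new ring ends up with C4-C2 measuring 1.55 Å at the product end of the path and O3-C8 measuring 1.45 Å.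

Charges are IAO charges and bond orders are Wiberg bond orders in the IAO basis, at B3LYP-D3(BJ)/def2-SVP. How far have the bonds come? The forming pair shows C4-C2 with a bond order of 0.37 at the transition state and O3-C8 with a bond order of 0.36. The two double bonds of the partners appear as C4-N9 with a bond order of 1.35 and C2-C8 with a bond order of 1.48. The two forming bonds have made 39% of their change in bond order on average, with a synchronicity of 0.99 at the transition state. At the transition state, C4-C2 and O3-C8 are about equally far along. The blind forecast that the transition state would be central does not hold: the saddle point is early.

What happens to the charge between the partners? Partner A has given up 0.03 e of charge at the transition state, and partner B has taken up 0.03 e of charge at the transition state. On the frontier orbitals, the gap from the HOMO of partner B to the LUMO of partner A at B3LYP-D3(BJ)/def2-SVP, 7.0 eV, is larger than the gap from the HOMO of partner A to the LUMO of partner B at B3LYP-D3(BJ)/def2-SVP, 5.4 eV.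

That leaves the energies of the step. Energies are given in free energy (low modes after Grimme, 1 atm) at ωB97M-V/def2-TZVP//B3LYP-D3(BJ)/def2-SVP in the gas phase and a barrier is counted from the complex of the two partners, unless something else is named. Beyond the saddle point the path ends in the product, with a reaction energy that comes to -22.2 kcal/mol between the minima at the two ends of the path, in free energy (low modes after Grimme, 1 atm) at ωB97M-V/def2-TZVP//B3LYP-D3(BJ)/def2-SVP in the gas phase. For the barrier itself, one set of structures, the saddle point and the minima on both sides as optimised at B3LYP-D3(BJ)/def2-SVP, gives a barrier in free energy (low modes after Grimme, 1 atm) above the complex of the two partners in the gas phase of 15.5 kcal/mol at B3LYP-D3(BJ)/def2-SVP, 15.6 kcal/mol at B3LYP-D3(BJ)/6-31G(d), 16.0 kcal/mol at M06-2X/6-31G(d), 16.0 kcal/mol at PBE0-D3(BJ)/def2-TZVP and 18.1 kcal/mol at ωB97M-V/def2-TZVP. The blind forecast of 25.0 kcal/mol for the barrier in free energy (low modes after Grimme, 1 atm) above the complex of the two partners at ωB97M-V/def2-TZVP//B3LYP-D3(BJ)/def2-SVP in the gas phase was 6.9 kcal/mol too high.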